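Start with the groups. In `C=[C:9](N)/[C:5](C)=[N:1]\[H]`, C9 carries an amino group and a methylene end, C5 carries a methyl group, and N1 carries the hydrogen H1; C9 and C5 are joined by a single bond. In `[H]/[N:2]=[CH:4]\C`, the imine carbon C4 carries a methyl group and a hydrogen, and N2 carries a hydrogen of its own.

What do these two molecules become? The reaction as drawn is `[H]/[N:2]=[CH:4]\C.C=[C:9](N)/[C:5](C)=[N:1]\[H]>>C[C:5]#[N:1].C=[C:9](N)[CH:4](C)[NH2:2]`. Two bonds form, C9-C4 and N2-H1. Two bonds break, C9-C5 and N1-H1. C5-N1 rises to a triple bond, and C4-N2 drops to a single bond. The hydrogen H1 thus passes from N1 to N2, and the fragment with C5 and N1 leaves as `C[C:5]#[N:1]`. At the transition state the reacting atoms C9, C4, N2, H1, N1 and C5 form a ring of six atoms. For following these bonds along the path, the bond orders are of Wiberg's kind, in the IAO basis.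

How should such a step run? From the structures alone, the forecaster reasoned that the six atoms would act as one cyclic array. It expected a single transition state and a continuous descent with no hidden intermediate on the way.

How high should the barrier be? The forecaster thought that the amino group would let C9 attack C4 with no outside acid, mistaking C9 for the carbon that this group makes nucleophilic, which is in fact the methylene end. It argued that forming the triple bond should offset the loss of C9-C5. It expected that loss to be costly all the same, for a conjugated single bond.

And the timing? The forecaster pictured H1 moving toward N2 as C9 closed on C4. It reasoned that this push would then eject the nitrile. Cleavage of C9-C5 should trail behind the hydrogen shift. The forecaster concluded that both new bonds would be partly made while C9-C5 was only beginning to stretch. That should put the transition state near the middle of the path.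

Now to the calculation. Unless something else is named, an energy here is an electronic energy at B3LYP-D3(BJ)/def2-SVP in the gas phase, and a barrier is counted from the complex of the two partners. Four distances carry the account of the step: two around H1 and two at C9. 25% into the stretch of the path in which the bonds change, the electronic energy at B3LYP-D3(BJ)/def2-SVP in the gas phase stands at 35.4 kcal/mol above the complex of the two partners; C9-C4 is 2.34 Å long (bond order 0.10), N2-H1 is 1.43 Å long (0.27), C9-C5 is 1.61 Å long (0.90), N1-H1 is 1.15 Å long (0.64).

Where on the path does the transition state lie? The transition state lies at 48% of the stretch of the path in which the bonds change. The blind forecast that the transition state would be central holds: judged by how far the bond changes have come, the transition state is central.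

What do the four distances look like at that point? 48% into the stretch of the path in which the bonds change, the electronic energy at B3LYP-D3(BJ)/def2-SVP in the gas phase stands at 51.4 kcal/mol above the complex of the two partners; C9-C4 is 2.12 Å long (bond order 0.38), N2-H1 is 1.07 Å long (0.72), C9-C5 is 1.76 Å long (0.65), N1-H1 is 1.64 Å long (0.18). At the transition state, N1-H1 is further along than C9-C5.

How high is the saddle point? The calculation gives a barrier of 51.4 kcal/mol in electronic energy above the complex of the two partners at B3LYP-D3(BJ)/def2-SVP in the gas phase. Beside it stands a barrier of 59.8 kcal/mol in electronic energy above the complex of the two partners at ωB97M-V/def2-TZVP//B3LYP-D3(BJ)/def2-SVP in the gas phase. The blind forecast of 30.0 kcal/mol for the barrier in electronic energy above the complex of the two partners at B3LYP-D3(BJ)/def2-SVP in the gas phase lies 21.4 kcal/mol under the calculated value.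

In what sequence do the bonds change? The blind forecast that N1-H1 would change before C9-C5 along the path holds: along the path N1-H1 changes before C9-C5. N1-H1 reaches half of its change at 30% of the stretch of the path in which the bonds change, and C9-C5 reaches half of its change at 57% of that stretch. The next pair to ask about is the two new bonds, N2-H1 and C9-C4. N2-H1 reaches half of its change at 30% of that stretch, and C9-C4 reaches half of its change at 55% of that stretch. Along the path N2-H1 changes before C9-C4.

How many stages does the path have? The blind forecast that the path would run in one stage holds: the path has a single stage.

What is left to read is the far side of the saddle point. The pair to look at there is C9-C4 and C9-C5, the new carbon-carbon bond and the old one. 97% into the stretch of the path in which the bonds change, the electronic energy at B3LYP-D3(BJ)/def2-SVP in the gas phase stands at 14.9 kcal/mol above the complex of the two partners; C9-C4 is 1.62 Å long (bond order 0.91), N2-H1 is 1.02 Å long (0.86), C9-C5 is 2.31 Å long (0.09), N1-H1 is 1.89 Å long (0.06).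

At 97% of that stretch the path is not yet at its end: the energy there lies 24.5 kcal/mol above the minimum at the product end of the path. The calculation finds a reaction energy of -9.6 kcal/mol in electronic energy between the minima at the two ends of the path at B3LYP-D3(BJ)/def2-SVP in the gas phase.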